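Let us begin at the reactant end of the path, and you have the whole step in front of you: `Fc1c(F)c(F)c(/[CH:4]=[S+:7]/[O-:9])c(F)c1F.CS[CH:6]=[CH2:3]>>CS[C@@H:6]1[O:9][S:7][C@H:4](c2c(F)c(F)c(F)c(F)c2F)[CH2:3]1`. The step drawn here, read from left to right, is a 1,3-dipolar cycloaddition of a sulfine (a thiocarbonyl oxide) to an alkene.

Read the left side with me. In the sulfine, C4 carries one hydrogen and the pentafluorophenyl ring, and a double bond joins it to S7. S7 in turn is bonded to O9, and you can see the formal charges on those two atoms: plus on S7, minus on O9. In the alkene, C3 is the methylene end, and C6 carries one hydrogen and the methylthio group. Do not mix up the two sulfur atoms: the one in the methylthio group stays bonded to C6 on both sides of the arrow, and S7 is the one in the dipole.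

Now read the right side. You find a five-membered ring running through O9, S7, C4, C3 and C6, and the formal charges are gone. Two new bonds make that ring: C4-C3 forms, and O9-C6 forms. C4-S7 drops to a single bond, and C3-C6 drops to a single bond. The pentafluorophenyl ring stays on C4 throughout the drawing, and C4 and C6 are drawn as stereocentres.

Now we walk along the path. Unless something else is named, an energy here is an electronic energy at B3LYP-D3(BJ)/def2-SVP in the gas phase, and a barrier is counted from the complex of the two partners. The bond orders are of Wiberg's kind, in the IAO basis. Keep your eye on two pairs of atoms: C4 with C3, and O9 with C6. 3% into the stretch of the path in which the bonds change, the electronic energy at B3LYP-D3(BJ)/def2-SVP in the gas phase stands at 5.5 kcal/mol above the complex of the two partners; C4-C3 is 2.58 Å long (bond order 0.11), O9-C6 is 2.87 Å long (0.04).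

Where does the transition state lie? The transition state comes at 33% of the stretch of the path in which the bonds change. The climb to it comes out as a barrier of 12.1 kcal/mol in electronic energy above the complex of the two partners at B3LYP-D3(BJ)/def2-SVP in the gas phase. Beside it stands a barrier of 17.1 kcal/mol in electronic energy above the complex of the two partners at ωB97M-V/def2-TZVP//B3LYP-D3(BJ)/def2-SVP in the gas phase.

How far have the two forming bonds come there? The two forming bonds have made 34% of their change in bond order at the transition state, on average: by that measure (under 40% early, over 60% late) it is early; where it lies on the way, in per cent of the stretch, is another measure. Which of the two has come further? C4-C3 is further along than O9-C6 at the transition state. And do they change together or one after the other? Along the path C4-C3 changes before O9-C6. Watch the two bond orders: C4-C3 reaches half of its change at 32% of the stretch of the path in which the bonds change, and O9-C6 reaches half of its change at 72% of that stretch. Along the path the bonds change in one stage.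

Now look again at C4-C3 and O9-C6, and at the energy beside them. 99% into the stretch of the path in which the bonds change, the electronic energy at B3LYP-D3(BJ)/def2-SVP in the gas phase stands at 21.5 kcal/mol below the complex of the two partners; C4-C3 is 1.56 Å long (bond order 0.97), O9-C6 is 1.57 Å long (0.86). Mind you, the point at 99% of that stretch is not the path's end: its energy stands 8.7 kcal/mol above the minimum at the product end of the path. Across the whole path the calculation finds a -30.2 kcal/mol reaction energy in electronic energy between the minima at the two ends of the path at B3LYP-D3(BJ)/def2-SVP in the gas phase.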